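What could the forecaster see, and what was hidden from it? It had the two drawn structures, `C/[C:9](N)=[N:8]/[C:2](C)(C)[N:3](C)C` and `C[C:2](C)=[N:8][C:9](C)(N)[N:3](C)C`, the bonds that change, and the method; it had no energy, no length and no bond order. The drawing itself says this much. The dimethylamino nitrogen N3 sits on C2, a carbon that also carries two methyl groups. C2 is joined through N8 to C9, and C9 bears a methyl group and a primary amino group. In the product the dimethylamino group stands on C9. N3-C9 forms and C2-N3 breaks. C9-N8 drops to a single bond, and C2-N8 rises to a double bond. The reacting atoms C9, N8, C2 and N3 make a ring of four atoms at the transition state.

From this the forecaster reasoned that N3 would attack C9 with its lone pair while N8 pushed its own pair toward C2. It thought that a shift through four centres should be costly, since N3 would have to approach C9 at a poor angle while still partly bound to C2. The lone pair on N3 and the two methyl groups on C2 were expected to ease the cost somewhat. The forecaster argued that the product side should lie above the reactant side, and it reasoned that the symmetric character of the migration would keep the transition state central all the same. Both partial bonds were expected to be long, with C2-N3 expected to be the longer of the two.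

What has to be known before anything else? The geometry of the saddle point. For the new bond, the optimised structure has N3-C9 measuring 1.65 Å at the transition state, set against N3-C9 measuring 1.48 Å at the product end of the path. On this distance, the blind forecast of 2.00 Å for N3-C9 at the transition state is 0.35 Å longer than the calculated value. And the bond that must go? It starts with C2-N3 measuring 1.50 Å at the reactant end of the path, and the saddle point shows C2-N3 measuring 1.83 Å at the transition state. The forecast of 2.05 Å for C2-N3 is 0.22 Å longer than the calculated value.

Is this stationary point a true saddle point, and what moves in it? The frequency analysis returns a single imaginary frequency of 318i cm-1. Within that mode, C2-N3 makes up 95% of the stretching of the two forming and breaking bonds in the imaginary mode.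

How high does the path go? A convention is needed before an energy means anything: barriers are counted from the minimum at the reactant end of the path; unless something else is named they are given in electronic energy, in the gas phase, at B3LYP-D3(BJ)/def2-SVP. The climb to the four-membered ring is a barrier in electronic energy above the minimum at the reactant end of the path at B3LYP-D3(BJ)/def2-SVP in the gas phase that comes to 61.0 kcal/mol. Here the blind forecast of 38.0 kcal/mol for the barrier in electronic energy above the minimum at the reactant end of the path at B3LYP-D3(BJ)/def2-SVP in the gas phase lies 23.0 kcal/mol under the calculated value. Between the two ends, the calculation finds a 14.1 kcal/mol reaction energy in electronic energy between the minima at the two ends of the path at B3LYP-D3(BJ)/def2-SVP in the gas phase.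

Where along the change does the saddle point stand? Lengths alone leave that open, and a second convention comes in: charges are IAO charges and bond orders are Wiberg bond orders in the IAO basis. By that count, N3-C9 has covered 79% of the way to its product bond order at the transition state, while C2-N3 has covered 39% of the way to its product bond order. In the calculation, on average the two forming and breaking bonds stand at 59% of their change in bond order. As to the place of the saddle point on the path, the blind forecast that the transition state would be central holds: this is a central transition state.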